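Let's start with what sits at the reacting atoms in the reaction as drawn: `CC(C)C/[C:6](=[CH:5]/[CH:8]=[N:7]/C)[CH3:9]>>CC(C)C[C:6](/[CH:5]=[CH:8]\[NH:7]C)=[CH2:9]`. The step drawn here, read from left to right, is a [1,5] sigmatropic shift of hydrogen from a methyl group, cis to the imine carbon and facing the lone pair of nitrogen, to the nitrogen of a 1-azadiene, giving a dienamine.

What do you find at the carbon end? C9 is a methyl carbon bound to C6, and H9 is one of its three hydrogens. C6 also carries an isobutyl group and is joined by a double bond to C5. And at the other end? N7 carries a methyl group and is joined by a double bond to C8. C5 and C8 each bear one hydrogen, and a single bond links them. You can read the reactant as a chain of four atoms, N7, C8, C5 and C6, with double and single bonds in turn and C9 on its far end.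

Which bonds change? H9-C9 breaks and H9-N7 forms. Along the chain, C6-C5 drops to a single bond, C8-N7 drops to a single bond, C5-C8 rises to a double bond and C9-C6 rises to a double bond. What is new at the reacting atoms of the product? C9 is a methylene end, and N7 bears the former H9 beside its methyl group.

Barriers from the reactant at its lowest located minimum, in electronic energy, in the gas phase, on geometries optimised at B3LYP-D3(BJ)/def2-SVP. The barrier of this step: 26.2 kcal/mol at B3LYP-D3(BJ)/def2-SVP; 30.7 kcal/mol at ωB97M-V/def2-TZVP; the move, +4.5 kcal/mol. In its class 193 steps are computed alike, median move +4.1 kcal/mol; eight of ten moves range from +3.4 kcal/mol to +4.7 kcal/mol: this step lies inside that span. For a next step of this class computed alike, add the class's median to its barrier at B3LYP-D3(BJ)/def2-SVP and allow 0.7 kcal/mol either way for the barrier at ωB97M-V/def2-TZVP: it held in eight of ten or more of these steps. Left as they are, this step's two barriers are 4.5 kcal/mol apart; adding the median gives 30.3 kcal/mol and leaves 0.4 kcal/mol: within the allowance. The 193 steps counted include this step.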